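Which bonds break here? `C[CH:8]1[CH2:14][CH:3]2C[CH:5]1[N:12]=[N:10]2>>C1[CH:3]=[N:10][N:12]=[CH:5]1.C[CH:8]=[CH2:14]`. I start from the reactant, `C[CH:8]1[CH2:14][CH:3]2C[CH:5]1[N:12]=[N:10]2`. It is a bicycle. C3 and C5 are the bridgeheads. Three bridges join them. One bridge is a single methylene group. One is the azo unit, N10 on C3 and N12 on C5, with a double bond between the two nitrogens. The third bridge is two carbons, C14 on C3 and C8 on C5. C14 is a methylene. C8 carries a methyl group and one hydrogen. Now the changes. C5-C8 breaks. C3-C14 breaks. Two bonds break. No bond forms. The two-carbon bridge comes away whole. C8-C14 rises to a double bond. I get propene, `C[CH:8]=[CH2:14]`, with the methyl group still on C8. I turn to what remains. C3-N10 rises to a double bond. C5-N12 rises to a double bond. N12-N10 drops to a single bond. The product is `C1[CH:3]=[N:10][N:12]=[CH:5]1`. The heterocycle that remains is a five-membered ring. It holds two carbon-nitrogen double bonds, one on each side of a nitrogen-nitrogen single bond, and the old methylene bridge closes the loop. I check C3. At the start it held a hydrogen, the methylene bridge, C14 and N10. At the end it holds the hydrogen, the methylene and a double bond to N10. C5 reads the same way with C8 and N12. Every hydrogen keeps its carbon. I count ten bonds to hydrogen at the start and ten at the end.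

And which bonds form or break here? `C[C@H:6]([C:16]#[N:11])[CH:15]=[O:4]>>[O+:4]#[C-:15].C[CH:6]=[C:16]=[NH:11]`. The reactant is `C[C@H:6]([C:16]#[N:11])[CH:15]=[O:4]`, an open chain. C6 is the centre. It bears a methyl group, a hydrogen, a cyano group and a formyl group, and it is drawn with a stereo mark. The cyano group is C16 with a triple bond to N11. The formyl group is C15 with H15 and a double bond to O4. Now the changes. C15-H15 breaks. C6-C15 breaks. N11-H15 forms. Two bonds break, one forms. H15 leaves the formyl carbon and lands on the cyano nitrogen. C15 is left with O4 alone. C15-O4 rises from a double bond to a triple bond. I get carbon monoxide, `[O+:4]#[C-:15]`, drawn with a formal minus on C15 and a formal plus on O4. I turn to the other fragment. C6-C16 rises to a double bond. C16-N11 drops to a double bond. The product `C[CH:6]=[C:16]=[NH:11]` has two double bonds that share C16. The former H15 sits on N11, and the methyl group stays on C6. The stereo mark at C6 is gone. At the saddle point five of the six named atoms form a ring. O4 stands outside that ring. I count five bonds to hydrogen in the aldehyde: three in the methyl group, one on the central carbon, one in the formyl group.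

Now side by side. Each reaction has six named atoms and six bonds that change. Each breaks two bonds and releases a separate fragment, propene in the first reaction, carbon monoxide in the second reaction. The differences are many. A bicycle stands against an open chain. Two nitrogens stand against one nitrogen and one oxygen. The first reaction makes no new bond; the second reaction makes one, to hydrogen. Formal charges appear in the second reaction's product alone. Sorting by who moves, in the second reaction a hydrogen is among the atoms whose bonds form or break, in the first reaction none is; both start from one molecule and end as more than one.

All barriers here stand at ωB97M-V/def2-TZVP on geometries from B3LYP-D3(BJ)/def2-SVP in the gas phase; each barrier is counted from the minimum at the reactant end of the path. Temperature 298.15 K; zero-point and thermal terms from a frequency calculation at B3LYP-D3(BJ)/def2-SVP. The first reaction's barrier in kcal/mol: electronic energy 50.0; with zero-point energy 46.6; enthalpy 47.1; free energy (harmonic, 1 atm) 45.9; free energy (low modes after Grimme, 1 M) 45.9. From electronic energy to free energy, the second reaction's barrier in kcal/mol reads 53.6 (electronic energy), 49.0 (zero-point energy added), 49.1 (enthalpy), 48.7 (free energy, harmonic, 1 atm), 48.8 (free energy, low modes after Grimme, 1 M). From 1 atm to 1 M neither free-energy barrier moves: in each reaction one species becomes one saddle point. Apart from the standard state, the last step moves the first reaction's barrier by about 0.0 and the second's by about 0.0 kcal/mol: the low modes' treatment after Grimme.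

Bicycle against aldehyde, the first reaction's barrier less the second's is -3.6 kcal/mol in electronic energy and -2.9 kcal/mol in free energy (low modes after Grimme, 1 M): the gap moves by no more than 1.0 kcal/mol. With a hydrogen travelling in the aldehyde and all ten at rest in the bicycle, adding zero-point energy moves the second reaction's barrier by -4.6 and the first reaction's by -3.4 kcal/mol: the second reaction's step is the lower by 1.2 kcal/mol. Ten bonds to hydrogen in the bicycle, five in the aldehyde; the first reaction has ten modes above 2,500 cm-1 in the reactant and ten at the saddle point; the second has five and four; in both the first count equals the number of bonds to hydrogen atoms. Sorted into hydrogen stretches and the rest, of the two zero-point steps the modes above 2,500 cm-1 give +0.5 in the first reaction and -4.2 kcal/mol in the second, 4.7 kcal/mol apart, the lower in the second reaction; all other modes together give -3.9 in the first and -0.4 kcal/mol in the second. Across the two drawings, the zero-point step is the lower where a hydrogen is among the atoms whose bonds form or break, as in 78 of 100 pairs of this kind. The modes above 2,500 cm-1 are the stretches of the bonds to hydrogen; in the second reaction the hydrogen whose bond breaks has no such stretch at the saddle point, and that stretch's zero-point energy comes off the barrier. Among fragmentations that leave every hydrogen where it was, -3.4 kcal/mol is the first reaction's zero-point step; the 5,257 reactions from one molecule with no hydrogen among the atoms whose bonds form or break have a median of -1.9, with the first tenth at -3.3 and the last at -0.8 kcal/mol: it lies below the first. For the aldehyde and its travelling hydrogen, the second reaction's zero-point step, -4.6 kcal/mol, lies between the first and the last tenth of the 624 reactions from one molecule, where a hydrogen goes from carbon to nitrogen: median -3.9, first and last tenth -4.9 and -3.1 kcal/mol.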